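`CCOC/[C:3]([CH2:1]OCC)=[O+:2]/[O-:6]`

The reacting atoms form a short chain. C3 carries a doubly bonded, formally positive O2, and O2 carries the formally negative O6. One neighbour of C3 is C1, which bears an ethoxy group and H1 among its two hydrogens. The other neighbour of C3 is an ethoxymethyl group. The step as drawn is `CCOC/[C:3]([CH2:1]OCC)=[O+:2]/[O-:6]>>CCOC/[C:3](=[CH:1]\OCC)[O:2][OH:6]`. Across the arrow H1-C1 breaks and H1-O6 forms, and C1-C3 rises to a double bond and C3-O2 drops to a single bond.

As drawn, from left to right, this step is a 1,4-shift of a hydrogen from the syn alkyl group of a carbonyl oxide to its end oxygen.

The forecaster reasoned that a lone pair of the ethoxy oxygen would donate into the electron-poor centre forming at C1. It reasoned that this should make the transfer easier than for a plain alkyl hydrogen. The forecaster expected the step to run downhill, and it thought that the conjugation of the alkoxy group with the new double bond would pull the product further down.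

Energies are given in electronic energy at ωB97M-V/def2-TZVP//B3LYP-D3(BJ)/def2-SVP in the gas phase, unless something else is named, and a barrier is counted from the reactant at its lowest located minimum. The calculation arrives at a barrier in electronic energy above the reactant at its lowest located minimum at ωB97M-V/def2-TZVP//B3LYP-D3(BJ)/def2-SVP in the gas phase that comes to 16.0 kcal/mol. The blind forecast of 13.0 kcal/mol for the barrier in electronic energy above the reactant at its lowest located minimum at ωB97M-V/def2-TZVP//B3LYP-D3(BJ)/def2-SVP in the gas phase lies 3.0 kcal/mol under the calculated value.

The same saddle point can be quoted in other kinds of energy. First comes a barrier in electronic energy with zero-point energy above the reactant at its lowest located minimum at ωB97M-V/def2-TZVP//B3LYP-D3(BJ)/def2-SVP in the gas phase that comes to 13.2 kcal/mol. The enthalpy of activation is the difference in enthalpy between the saddle point and the reactant, zero-point and thermal energy included. For this kind the step shows a barrier in enthalpy above the reactant at its lowest located minimum at ωB97M-V/def2-TZVP//B3LYP-D3(BJ)/def2-SVP in the gas phase that comes to 12.9 kcal/mol. Free energy comes next, with a barrier in free energy (harmonic, 1 atm) above the reactant at its lowest located minimum at ωB97M-V/def2-TZVP//B3LYP-D3(BJ)/def2-SVP in the gas phase that comes to 13.2 kcal/mol. The treatment of the low modes brings in a barrier in free energy (low modes after Grimme, 1 atm) above the reactant at its lowest located minimum at ωB97M-V/def2-TZVP//B3LYP-D3(BJ)/def2-SVP in the gas phase that comes to 13.3 kcal/mol. The standard state is the remaining setting, with a barrier in free energy (harmonic, 1 M) above the reactant at its lowest located minimum at ωB97M-V/def2-TZVP//B3LYP-D3(BJ)/def2-SVP in the gas phase that comes to 13.2 kcal/mol, and beside it stands a barrier in free energy (low modes after Grimme, 1 M) above the reactant at its lowest located minimum at ωB97M-V/def2-TZVP//B3LYP-D3(BJ)/def2-SVP in the gas phase that comes to 13.3 kcal/mol. Seen as a shift, going from electronic energy to free energy (harmonic, 1 M) at B3LYP-D3(BJ)/def2-SVP in the gas phase lowers the barrier, counted from the reactant at its lowest located minimum, by 2.8 kcal/mol.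

From where is the barrier counted? The minimum at the reactant end of the path is a starting point of its own, and the count from there yields a barrier in electronic energy above the minimum at the reactant end of the path at ωB97M-V/def2-TZVP//B3LYP-D3(BJ)/def2-SVP in the gas phase that comes to 16.0 kcal/mol.

The step leads to the product on the right of the arrow. The path closes on a reaction energy of -19.8 kcal/mol in electronic energy between the minima at the two ends of the path at ωB97M-V/def2-TZVP//B3LYP-D3(BJ)/def2-SVP in the gas phase. The step also has a reaction energy of -17.6 kcal/mol in electronic energy between the minima at the two ends of the path at B3LYP-D3(BJ)/def2-SVP in the gas phase. The two sides have a reaction energy of -23.0 kcal/mol in electronic energy between the separate, relaxed molecules of the two sides at ωB97M-V/def2-TZVP//B3LYP-D3(BJ)/def2-SVP in the gas phase. The blind forecast of -19.0 kcal/mol for the reaction energy in electronic energy between the separate, relaxed molecules of the two sides at ωB97M-V/def2-TZVP//B3LYP-D3(BJ)/def2-SVP in the gas phase lies 4.0 kcal/mol over the calculated value.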